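Question: which bonds have to be made and broken in `CC(=O)OC[C:4]([N-:3][N+:5]#[C:9]C)=[O:8]>>CC(=O)OC[c:4]1[n:3][n:5][c:9](C)[o:8]1`, and what does the barrier of this step say for a next step of its class? The step drawn here, read from left to right, is a ring closure of an N-acyl nitrile imine to a 1,3,4-oxadiazole.

The one bond to be made is C9-O8, and the three bonds that change order are N3-C4, C9-N5 and C4-O8. Nothing is broken outright: each of those three atom pairs stays bonded in the product. The reactant is one open-chain molecule. C9 carries a methyl group and is joined by a triple bond to N5, which bears the formal positive charge. N5 is bonded to N3, which bears the formal negative charge, and N3 is bonded to the carbonyl carbon C4, whose double bond goes to O8. The remaining substituent on C4 is a methylene group, and the oxygen on that methylene group is the alcohol oxygen of an acetate ester. The chain O8, C4, N3, N5, C9 has five atoms, so joining its two ends closes a ring. C9-O8 forms, C4-O8 drops to a single bond, N3-C4 gains double-bond character, and C9-N5 goes from a triple bond to a double bond. New in the product is the five-membered ring with O8 linking C4 and C9. Its formal charges are gone, C4 now bears the methylene group of the ester side chain as its only substituent, and C9 bears the methyl group.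

Gas phase, electronic energies, barriers from the reactant at its lowest located minimum; the geometries come from B3LYP-D3(BJ)/def2-SVP. From B3LYP-D3(BJ)/def2-SVP to ωB97M-V/def2-TZVP this step's barrier goes from 7.6 kcal/mol to 5.4 kcal/mol: by -2.2 kcal/mol. For that change the class's median is -1.6 kcal/mol over 97 steps computed alike; eight of ten lie between -2.3 kcal/mol and -1.4 kcal/mol; this step lies inside that span. For a next step of this class computed alike: add the class's median to the barrier at B3LYP-D3(BJ)/def2-SVP and allow for 0.7 kcal/mol: in eight of ten or more of these steps the sum lay that near the barrier at ωB97M-V/def2-TZVP. On this step itself 7.6 kcal/mol with the median added gives 6.0 kcal/mol, 0.6 kcal/mol from the 5.4 kcal/mol at ωB97M-V/def2-TZVP: within that allowance; with nothing added the two barriers lie 2.2 kcal/mol apart; this step is itself among the 97 steps counted.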